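In `FC(F)(F)[C:2]#[N+:1][S-:7].CCS(=O)(=O)[C:9]#[N:5]>>CCS(=O)(=O)[c:9]1[s:7][n:1][c:2](C(F)(F)F)[n:5]1`, two bonds have to be made, C2-N5 and S7-C9, and no bond has to be broken. As drawn, from left to right, this step is a 1,3-dipolar cycloaddition of a nitrile sulfide to a nitrile. The nitrile sulfide `FC(F)(F)[C:2]#[N+:1][S-:7]` is an open chain in which C2 is triple-bonded to N1 and N1 is singly bonded to S7; N1 carries a formal positive charge and S7 a formal negative charge. C2 also bears a trifluoromethyl group. The nitrile `CCS(=O)(=O)[C:9]#[N:5]` has a triple bond between C9 and N5, and C9 bears the sulfur of an ethylsulfonyl group, a sulfur that also holds two oxygen atoms and an ethyl group. N5 is the terminal atom of that nitrile and carries no substituent. The product `CCS(=O)(=O)[c:9]1[n:5][c:2](C(F)(F)F)[n:1][s:7]1` carries no formal charge and contains one five-membered ring of two carbons, two nitrogens and one sulfur. In that product, C2 is bonded to N1, N5 and the trifluoromethyl carbon, C9 to N5, S7 and the sulfonyl sulfur, and S7 to N1 and C9. C2-N1 and N5-C9 are drawn as triple bonds in the reactants and as ring bonds in the product. One set of geometries, optimised at B3LYP-D3(BJ)/def2-SVP, serves both levels; a reaction energy is the difference between the separate, relaxed molecules of the two sides; the comparison is of electronic energies in the gas phase. This step's reaction energy is -67.5 kcal/mol at B3LYP-D3(BJ)/def2-SVP and -64.6 kcal/mol at B3LYP-D3(BJ)/def2-TZVP, a shift of +2.9 kcal/mol. For this class (61 counted steps), shifts run from +2.6 kcal/mol to +4.0 kcal/mol in eight cases of ten, with a median of +3.3 kcal/mol; this step, one of those counted, lies inside that span. For a further step in this class, the reaction energy at B3LYP-D3(BJ)/def2-TZVP is estimated as the one at B3LYP-D3(BJ)/def2-SVP plus 3.3 kcal/mol, give or take 0.7 kcal/mol, that span's farthest reach from its median; such a margin covers the move from one level to the other and says nothing of the error left at the second. This step by the rule: -67.5 kcal/mol plus 3.3 kcal/mol comes to -64.2 kcal/mol; the value computed at B3LYP-D3(BJ)/def2-TZVP is -64.6 kcal/mol, a gap of 0.4 kcal/mol, inside the margin.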